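What happens to the bonds in `CC[S@:8](=O)[O:2][CH2:7][C:3]#[C:4]CC#N>>CC[S:8](=O)(=[O:2])[C:4](CC#N)=[C:3]=[CH2:7]`, and how far apart do two kinds of calculation put its barrier?

C4-S8 has to form and C7-O2 has to break. As drawn, from left to right, this step is a [2,3] rearrangement of a propargyl sulfinate to an allenyl sulfone.

Start with the reactant. S8 carries an ethyl group, a doubly bonded oxygen and O2, and it is a stereocentre as drawn. O2 is singly bonded to S8 and to the methylene carbon C7. C7 is joined to C3, C3 is triply bonded to C4, and C4 carries a cyanomethyl group.

In the product, S8 bears the ethyl group, two doubly bonded oxygens and C4, and it is a stereocentre no more. O2-S8 rises to a double bond. C4-C3 drops from a triple to a double bond, and C3-C7 rises to a double bond. C3 now stands between two double bonds, and C7 is a methylene end.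

Barriers from the reactant at its lowest located minimum, in electronic energy, in the gas phase, on geometries optimised at B3LYP-D3(BJ)/def2-SVP. The barrier of this step: 28.3 kcal/mol at M06-2X/def2-TZVP; 25.1 kcal/mol at ωB97M-V/def2-TZVP; the move, -3.2 kcal/mol. In its class the 85 steps computed alike have a median move of -2.7 kcal/mol; eight of ten of those steps lie between -3.8 kcal/mol and -1.9 kcal/mol: this step lies inside that span. For a next step computed alike, put the ωB97M-V/def2-TZVP barrier at the M06-2X/def2-TZVP barrier plus the class's median, allowance 1.1 kcal/mol: in the class itself that held for eight of ten or more of the steps. With nothing added this step's barriers at M06-2X/def2-TZVP and at ωB97M-V/def2-TZVP lie 3.2 kcal/mol apart; the sum with the median, 25.6 kcal/mol, is 0.5 kcal/mol off, within the allowance. This step is not among the 85 steps counted.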